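`Cl[C:1]#[N+:4][O-:2].CC(C)C(=O)[CH:8]=[CH2:5]`

Five atoms carry every change in this step, and at the saddle point they make up a ring: C1, N4 and O2 from `Cl[C:1]#[N+:4][O-:2]`, C8 and C5 from `CC(C)C(=O)[CH:8]=[CH2:5]`. What do the drawn structures alone tell? C1 bears the chlorine and is joined to N4, which is joined to O2. C8 bears the ketone group with its isopropyl end, and C5 is the methylene end of the alkene. On the way to the product `CC(C)C(=O)[C@H:8]1[C:1](Cl)=[N:4][O:2][CH2:5]1`, C1-C8 forms and O2-C5 forms. C8-C5 drops to a single bond. The link from C1 to N4 is drawn triple in the reactant and double in the product. The whole change is `Cl[C:1]#[N+:4][O-:2].CC(C)C(=O)[CH:8]=[CH2:5]>>CC(C)C(=O)[C@H:8]1[C:1](Cl)=[N:4][O:2][CH2:5]1`.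

That much is bookkeeping. A sceptic wants to know something else. How high is the barrier, and how does the answer depend on the level that was asked? Ahead of any energy, the convention has to be fixed: energies are given in electronic energy at B3LYP-D3(BJ)/def2-SVP in the gas phase, unless something else is named, and a barrier is counted from the separated molecules. The saddle point, with the ketone carbonyl s-trans to the reacting C8-C5 double bond, and the minima on both sides were optimised at B3LYP-D3(BJ)/def2-SVP; every other level is a single point on those structures.

What happens to the barrier when the basis set alone is exchanged? The calculation finds that in electronic energy in the gas phase, the change from B3LYP-D3(BJ)/def2-SVP to B3LYP-D3(BJ)/def2-TZVP//B3LYP-D3(BJ)/def2-SVP raises the barrier, counted from the separated molecules, by 1.9 kcal/mol. And with the second name on that same basis set? Here in electronic energy in the gas phase, the change from B3LYP-D3(BJ)/def2-SVP to PBE0-D3(BJ)/def2-TZVP//B3LYP-D3(BJ)/def2-SVP raises the barrier, counted from the separated molecules, by 2.2 kcal/mol. What of the third level on that basis set? For it, in electronic energy in the gas phase, the change from B3LYP-D3(BJ)/def2-SVP to ωB97M-V/def2-TZVP//B3LYP-D3(BJ)/def2-SVP raises the barrier, counted from the separated molecules, by 4.5 kcal/mol. One level is left, on the basis set of the geometry itself, and in electronic energy in the gas phase, the change from B3LYP-D3(BJ)/def2-SVP to ωB97X-D/def2-SVP//B3LYP-D3(BJ)/def2-SVP raises the barrier, counted from the separated molecules, by 4.7 kcal/mol.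

Shifts are differences; which heights stand behind them? Computed for this one saddle point, with the saddle point and the minima on both sides kept as optimised at B3LYP-D3(BJ)/def2-SVP, the barrier in electronic energy above the separated molecules in the gas phase comes to 2.1 kcal/mol at B3LYP-D3(BJ)/def2-SVP, 3.9 kcal/mol at B3LYP-D3(BJ)/def2-TZVP, 4.2 kcal/mol at PBE0-D3(BJ)/def2-TZVP, 6.6 kcal/mol at ωB97M-V/def2-TZVP and 6.8 kcal/mol at ωB97X-D/def2-SVP.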